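What sits on the reacting atoms of `[CH:4]#[N+:9][NH-:6].COC(=O)CC[C:8]#[CH:3]>>COC(=O)CC[c:8]1[cH:4][n:9][nH:6][cH:3]1`? In `[CH:4]#[N+:9][NH-:6]` C4 carries one hydrogen and N6 carries one hydrogen. N9 stands between them with the positive formal charge, and N6 bears the negative one. In `[CH:3]#[C:8]CCC(=O)OC` the terminal carbon C3 carries one hydrogen, while C8 carries a chain of two methylene groups that ends in the methyl ester group. The ester group itself touches neither C8 nor C3. Two bonds must form, C4-C8 and N6-C3. The drawn product has a five-membered ring.

As drawn, from left to right, this step is a 1,3-dipolar cycloaddition of a nitrile imine to an alkyne.

What would have to be paid to reach the saddle point? The forecaster reasoned that the cost of bending the dipole should govern the barrier. It reasoned that the ester group should exert only a weak inductive pull on C8. The forecaster judged that joining C4 to the substituted C8 should be the electronically less natural pairing, and that this should add a little to the barrier of the parent dipole with acetylene. The forecaster expected the reaction energy to be dominated by turning a triple bond and an unstable dipole into two new sigma bonds and an aromatic heterocycle.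

Before any number can mean something, the terms of the count have to be fixed. The level is ωB97M-V/def2-TZVP//B3LYP-D3(BJ)/def2-SVP in the gas phase, the energies are given in electronic energy and a barrier is counted from the separated molecules, unless something else is named. The calculation gives a barrier of 9.2 kcal/mol above the separated molecules, in electronic energy at ωB97M-V/def2-TZVP//B3LYP-D3(BJ)/def2-SVP in the gas phase. The blind forecast of 11.0 kcal/mol for the barrier in electronic energy above the separated molecules at ωB97M-V/def2-TZVP//B3LYP-D3(BJ)/def2-SVP in the gas phase came out 1.8 kcal/mol too high, which counts as a hit.

Is that starting point beyond question? The two partners can also meet in a complex, a minimum of its own at the reactant end of the path. The same saddle point then stands at a barrier of 15.1 kcal/mol above the complex of the two partners, in electronic energy at ωB97M-V/def2-TZVP//B3LYP-D3(BJ)/def2-SVP in the gas phase. How far apart do the two starting points lie on the level of the geometries? Counted from the complex of the two partners the barrier in electronic energy at B3LYP-D3(BJ)/def2-SVP in the gas phase is 8.4 kcal/mol higher than counted from the separated molecules. One caution: in a basis of this size each partner borrows the other's basis functions once the two are close, which lowers the complex and the transition state by a few kcal/mol against the separated molecules (basis-set superposition).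

What happens when the geometries stay fixed and the method alone is changed? The barrier in electronic energy above the separated molecules in the gas phase, always with the saddle point and the minima on both sides as optimised at B3LYP-D3(BJ)/def2-SVP, comes to 5.7 kcal/mol at B3LYP-D3(BJ)/def2-SVP, 8.3 kcal/mol at B3LYP-D3(BJ)/def2-TZVP, 7.5 kcal/mol at PBE0-D3(BJ)/def2-TZVP and 9.2 kcal/mol at ωB97M-V/def2-TZVP. Each change can also be stated as a shift. From B3LYP-D3(BJ)/def2-SVP to B3LYP-D3(BJ)/def2-TZVP//B3LYP-D3(BJ)/def2-SVP the barrier, counted from the separated molecules, rises by 2.6 kcal/mol; both barriers are in electronic energy in the gas phase. From B3LYP-D3(BJ)/def2-SVP to PBE0-D3(BJ)/def2-TZVP//B3LYP-D3(BJ)/def2-SVP the barrier, counted from the separated molecules, rises by 1.8 kcal/mol; both barriers are in electronic energy in the gas phase.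

The surroundings remain to be asked about, with the polar solvent taken up ahead of the other one. The barrier, counted from the separated molecules, rises by 3.6 kcal/mol on the way from the gas phase into a conductor-like polarizable continuum model of acetonitrile, at B3LYP-D3(BJ)/def2-SVP, in electronic energy, and the barrier, counted from the separated molecules, rises by 2.8 kcal/mol on the way from the gas phase into the SMD (solvation model based on density) continuum model of acetonitrile, at B3LYP-D3(BJ)/def2-SVP, in electronic energy. The second solvent gets the same two models. The barrier, counted from the separated molecules, rises by 2.1 kcal/mol on the way from the gas phase into a conductor-like polarizable continuum model of toluene, at B3LYP-D3(BJ)/def2-SVP, in electronic energy, and the barrier, counted from the separated molecules, rises by 1.4 kcal/mol on the way from the gas phase into the SMD (solvation model based on density) continuum model of toluene, at B3LYP-D3(BJ)/def2-SVP, in electronic energy.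

Where does the step lead? The step has a reaction energy of -103.9 kcal/mol between the minima at the two ends of the path, in electronic energy at ωB97M-V/def2-TZVP//B3LYP-D3(BJ)/def2-SVP in the gas phase. The path also has a reaction energy of -101.0 kcal/mol between the minima at the two ends of the path, in electronic energy at B3LYP-D3(BJ)/def2-SVP in the gas phase. The step likewise has a reaction energy of -110.7 kcal/mol between the separate, relaxed molecules of the two sides, in electronic energy at ωB97M-V/def2-TZVP//B3LYP-D3(BJ)/def2-SVP in the gas phase. The blind forecast of -77.0 kcal/mol for the reaction energy in electronic energy between the separate, relaxed molecules of the two sides at ωB97M-V/def2-TZVP//B3LYP-D3(BJ)/def2-SVP in the gas phase came out 33.7 kcal/mol too high.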